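Ethoxy member: `CCO[C:3]1=[CH:2][CH:1]=[CH:4][C:7](C)(C)[S:9]1>>CCO[C:3](/[CH:2]=[CH:1]\[CH:4]=[C:7](C)C)=[S:9]`

3-chlorophenyl member: `C[C:7]1(C)[CH:4]=[CH:1][CH:2]=[C:3](c2cccc(Cl)c2)[S:9]1>>C[C:7](C)=[CH:4]/[CH:1]=[CH:2]\[C:3](c1cccc(Cl)c1)=[S:9]`

As drawn, from left to right, either reaction is a six-electron ring opening of a 2H-thiopyran, in which the bond from sulfur to the saturated ring carbon breaks, to an open-chain thiocarbonyl compound with a cis middle double bond.

The one change between the two structures is the group on C3. The ethoxy member has an ethoxy group there, attached through its oxygen; the 3-chlorophenyl member has a benzene ring attached through a ring carbon, with the chlorine meta to that attachment. The rest of the drawing is shared. Each reactant is a six-membered ring holding one sulfur atom. Going round it: S9, C3, C2, C1, C4, C7, then back to S9. The ring double bonds are C2-C3 and C4-C1. C7 is the saturated carbon and carries two methyl groups; C1, C2 and C4 carry one hydrogen each.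

The bond changes as drawn are the same in both members. S9-C7 breaks, and no new pair of atoms gets bonded. S9-C3 rises to a double bond, C2-C3 drops to a single bond, C1-C2 rises to a double bond, C4-C1 drops to a single bond, and C7-C4 rises to a double bond. So the varied group sits directly on a reacting atom: C3, bonded to S9 and one atom away from C7 across the sulfur.

The products are open chains, with a thiocarbonyl sulfur on C3 at one end and C7, still holding its two methyl groups, at the other. In the ethoxy member C3 ends up bonded to sulfur, the ethoxy oxygen and C2; in the 3-chlorophenyl member, to sulfur, the chlorinated ring and C2.

Which barrier is the lower is said only for gaps over 1.0 kcal/mol; for either member a barrier is the height above the reactant at its lowest located minimum; both levels are asked on one set of geometries, optimised at B3LYP-D3(BJ)/def2-SVP; every barrier below is an electronic energy in the gas phase.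

The barriers at M06-2X/def2-TZVP are 24.4 kcal/mol for the ethoxy member and 30.5 kcal/mol for the 3-chlorophenyl member: the two lie 6.1 kcal/mol apart, and the ethoxy member has the lower barrier.

At ωB97M-V/def2-TZVP the calculation gives 25.4 kcal/mol for the ethoxy member and 31.6 kcal/mol for the 3-chlorophenyl member; the gap is 6.2 kcal/mol, and the lower barrier is the ethoxy member's.

The barriers move by +1.0 kcal/mol for the ethoxy member and by +1.1 kcal/mol for the 3-chlorophenyl member between M06-2X/def2-TZVP and ωB97M-V/def2-TZVP; taken as the 3-chlorophenyl member's barrier less the ethoxy member's, the gap is +6.1 kcal/mol at M06-2X/def2-TZVP and +6.2 kcal/mol at ωB97M-V/def2-TZVP, a move of 0.1 kcal/mol.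

Taking the counted pairs of the class together, 263 pairs of 242 reactions, the sizes of the moves have these medians: 1.2 kcal/mol for a barrier, 0.2 kcal/mol for a gap; for eight of ten gaps the move is 0.4 kcal/mol or less; 154 of the pairs have a gap that is called at M06-2X/def2-TZVP: at ωB97M-V/def2-TZVP the order is kept in 148 of these, turned round in none and too close to call in 6; the count holds this pair too.

As for a further pair of this class, the estimate of the gap at ωB97M-V/def2-TZVP is the gap at M06-2X/def2-TZVP, to within 0.4 kcal/mol in eight cases of ten; a single barrier is another matter: its median move, 1.2 kcal/mol, is at least twice the gap's, 0.2 kcal/mol; what is counted is how the change of level carries through a pair, not the error of either level.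

For this pair the gap's move is 0.1 kcal/mol: within the 0.4 kcal/mol of eight in ten; the order of the two holds, with the ethoxy member the lower at M06-2X/def2-TZVP as at ωB97M-V/def2-TZVP.

How often such an estimate holds was counted on some computed cases of the class; for further cases it may hold less often.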